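The first reaction runs `O=[C:14]=[CH:9][OH:8].N[C:10]#[N:13]>>N/[C:10](=[N:13]/[H])[C:14](=O)[CH:9]=[O:8]`, and I start with its named atoms. C14 is the central carbon of a ketene: it carries a double bond to its own unlabelled oxygen and a double bond to C9. C9 is the other ketene carbon, and it bears one hydrogen and a hydroxyl group. O8 is the oxygen of that hydroxyl group, and H8 is the hydrogen on O8. The partner is cyanamide. C10 is its nitrile carbon, with an amino group as the other substituent, and N13 is the nitrile nitrogen at the end of the chain, tied to C10 by a triple bond.

Now take the atoms across the arrow. C10-C14 forms, a new carbon-carbon bond that joins the ketene to the cyanamide carbon. N13-H8 forms and O8-H8 breaks: the hydroxyl hydrogen has moved over to the nitrile nitrogen. C9-O8 rises to a double bond, and C9 is now an aldehyde carbon. C9-C14 drops to a single bond. C10-N13 drops from a triple bond to a double bond. C14 keeps its oxygen and ends as a ketone carbon between C9 and C10. The amino group stays on C10, and the former H8 sits on the imine nitrogen N13. What the drawing has at the end is a chain of three carbons, C10, C14 and C9, each with a double bond to oxygen or nitrogen. The ketene, the nitrile and the hydroxyl group are gone. H8, O8, C9, C14, C10 and N13 make up a ring of six atoms at the transition state.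

The second reaction runs `C[CH:11]=[CH2:2].N[CH:4]=[C:7]=O>>C[C@@H:11]1[C@H:4](N)[C:7](=O)[CH2:2]1`, and again I begin with the named atoms. C11 is the alkene carbon of propene that carries the methyl group, and C2 is the methylene end of the same alkene. C7 is the central carbon of another ketene, with double bonds to its unlabelled oxygen and to C4. C4 is the other ketene carbon, and it bears one hydrogen and an amino group.

Across this arrow, C11-C4 forms and C2-C7 forms, two new carbon-carbon bonds. C11-C2 drops to a single bond, and C4-C7 drops to a single bond. The drawn product is a ketone in a four-membered ring: C7 is the ring carbonyl carbon, C4 carries the amino group, C11 carries the methyl group and C2 is the ring methylene. C11 and C4 are drawn as stereocentres in the product. The reacting atoms at the transition state make up a ring of four atoms, and these are the same four carbons. Every hydrogen stays on the atom that carried it at the start.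

Now the hydrogens in each drawing. In the first drawing they sit on the hydroxyl oxygen, on C9 and on the amino nitrogen of cyanamide. In the second drawing they sit on the methyl group, on the two alkene carbons, on C4 and on the amino nitrogen.

Each drawing holds a ketene with a group on its outer carbon, hydroxyl in one and amino in the other. In each, the central ketene carbon takes a new carbon-carbon bond and stays a carbonyl carbon. The ketene's partner has a multiple bond in both: a nitrile in the first reaction, an alkene in the second. The differences are plain as well. The first reaction ends in an open chain, the second in a ring. The reacting atoms of the first reaction include oxygen, nitrogen and hydrogen, while those of the second are all carbon. The hydroxyl group of the first reaction is used up, and the amino group of the second stays as it was.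

Side by side on the page, one or more of the bonds that form or break in the first reaction end at a hydrogen atom, in the second reaction none does; both start from two molecules and end as one; the two are paired because their electronic barriers lie within 5.0 kcal/mol, their heavy atoms within three, they share no molecule and are not of one class.

Each barrier is counted from the separated molecules; all stand at ωB97M-V/def2-TZVP on geometries from B3LYP-D3(BJ)/def2-SVP in the gas phase. A frequency calculation at B3LYP-D3(BJ)/def2-SVP gives the zero-point and thermal terms; the temperature is 298.15 K.

The first reaction's barrier in kcal/mol: electronic energy 15.8; with zero-point energy 14.9; enthalpy 13.7; free energy (harmonic, 1 atm) 26.9; free energy (low modes after Grimme, 1 M) 25.0. The barrier of the second reaction, kind by kind, in kcal/mol: 13.4 (electronic energy), 14.8 (with zero-point energy), 14.3 (enthalpy), 26.4 (free energy, harmonic, 1 atm), 24.9 (free energy, low modes after Grimme, 1 M).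

From 1 atm to 1 M both free-energy barriers fall by 1.9 kcal/mol at 298.15 K (RT ln 24.46): in each reaction two molecules become one saddle point. The low modes' treatment after Grimme moves the first reaction's barrier by about 0.0 and the second's by about +0.3 kcal/mol in the last step, apart from the standard state.

In electronic energy the first reaction's barrier is the higher by 2.4 kcal/mol; in free energy (low modes after Grimme, 1 M) the two lie within 1.0 kcal/mol of each other: the gap has closed to within that mark. Zero-point energy gives -2.3, the step to enthalpy -0.7, the step to free energy +1.1 and the last step -0.4 kcal/mol to the first reaction's barrier less the second's: in sum -2.3 kcal/mol, from +2.4 kcal/mol in electronic energy to +0.1 kcal/mol in free energy (low modes after Grimme, 1 M); a plus raises the first reaction's barrier against the second's. No other step moves the gap as far as zero-point energy does; in 57 of every 100 pairs of this kind (a hydrogen at the changing bonds in one reaction alone; both from two molecules to one) chosen as this one is, computed alike, in which one step leads at all, the same step leads; zero-point energy and the step to free energy pull against each other. Zero-point energy shifts the first reaction's barrier by -0.9 and the second reaction's by +1.4 kcal/mol; the lower of the two steps is the first reaction's.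

O8-H8 breaks in the hydroxyl group that sits on the ketene carbon C9, and H8 lands on the nitrile nitrogen N13.

The drawings show four bonds to hydrogen at the start of the first reaction and nine at the start of the second. The first reaction has four modes above 2,500 cm-1 in the two separate molecules and three at the saddle point; the second has nine and nine; in both the first count equals the number of bonds to hydrogen atoms; the first reaction has one such mode fewer at its saddle point and one bond to hydrogen that breaks, O8-H8; the second reaction has none fewer and none that breaks. The modes above 2,500 cm-1 move the first reaction's barrier by -5.7 and the second's by +0.5 kcal/mol: the first reaction's part is the lower; all other modes together move the first's by +4.8 and the second's by +0.9 kcal/mol. The zero-point step is the lower where a hydrogen is among the atoms whose bonds form or break, as in 67 of 100 pairs of this kind; here every pair of the kind is counted, whichever step leads, and only the two zero-point steps are compared. The modes above 2,500 cm-1 are the stretches of the bonds to hydrogen; in the first reaction the hydrogen whose bond breaks has no such stretch at the saddle point, and that stretch's zero-point energy comes off the barrier; all other modes together close again 3.9 kcal/mol of the gap of 6.2 kcal/mol that the modes above 2,500 cm-1 put between the two zero-point steps.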